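The oxazol-2-yl member is `O=[C:7]1[CH2:4][CH2:3][C@@H:9]1c1ncco1>>O=[C:7]=[CH:9]c1ncco1.[CH2:4]=[CH2:3]`, and the fluoro member is `O=[C:7]1[CH2:4][CH2:3][C@H:9]1F>>O=[C:7]=[CH:9]F.[CH2:4]=[CH2:3]`. One class holds both reactions shown: taken from left to right as drawn, either one is a [2+2] cycloreversion of a cyclobutanone to a ketene and an alkene.

The single change between the two members is the group on C9: an oxazol-2-yl ring in the oxazol-2-yl member, a fluorine atom in the fluoro member. The left-hand side of each reaction holds one molecule, a cyclobutanone with a four-membered all-carbon ring. In that ring the carbonyl carbon C7 is bonded to the methylene carbon C4, C4 to the methylene carbon C3, C3 to C9, and C9 back to C7. The right-hand side of each reaction holds two molecules, a ketene and ethene. The bonds C9-C3 and C4-C7 are gone on that side. C9-C7 rises to a double bond in the ketene, and C3-C4 rises to a double bond in ethene. The changed group stands directly on C9, one of the atoms whose bonds change, on both sides of the reaction. On the left, C9 is a ring carbon bearing the group and one hydrogen. On the right, C9 is the ketene's terminal carbon, and it bears the same group and hydrogen.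

Neither kind of energy has structures of its own: structures and harmonic frequencies are those of B3LYP-D3(BJ)/def2-SVP; either member's reaction energy is a difference between the separate, relaxed molecules of the two sides: right-hand side less left-hand side; only the kind of energy changes; level and medium stay B3LYP-D3(BJ)/def2-SVP and the gas phase; a difference of 1.0 kcal/mol or less is too close to call; above that, the lower reaction energy is the more negative or less positive one; each free energy is that of ideal gases at 1 atm and 298.15 K; one molecule ends as two in both reactions: translation and rotation are gained at the cost of vibration, a gain of entropy that the free energy counts and the electronic energy does not. For the reaction energy in electronic energy the calculation returns 27.4 kcal/mol for the oxazol-2-yl member and 43.5 kcal/mol for the fluoro member; the two differ by 16.1 kcal/mol, with the oxazol-2-yl member the lower. In free energy the reaction energy of the oxazol-2-yl member is 12.0 kcal/mol and that of the fluoro member 27.6 kcal/mol, so that the oxazol-2-yl member lies 15.6 kcal/mol lower. Subtracting the oxazol-2-yl member's reaction energy from the fluoro member's gives the energy of a formal exchange: the fluoro member's reaction forwards, the oxazol-2-yl member's backwards. The shifts from electronic energy to free energy are -15.4 kcal/mol (the oxazol-2-yl member) and -15.9 kcal/mol (the fluoro member); the difference between the two changes by 0.5 kcal/mol, from +16.1 kcal/mol to +15.6 kcal/mol. The count for this class covers 49 pairs built from 48 reactions: a pair's difference changes by a median of 0.4 kcal/mol, against 16.2 kcal/mol for a reaction energy alone, both as sizes; in eight pairs out of ten the change is 0.7 kcal/mol or less; ranking is possible in electronic energy for 38 pairs: in free energy the ranking comes out the same in 38, opposite in none, too close to call in none; the pairs counted for the class include this pair. For a pair of the class that was not counted, the difference in electronic energy serves as the estimate in free energy, to within 0.7 kcal/mol eight times out of ten; in 38 of the 38 ranked pairs the lower member stays the same; a difference changes by 0.4 kcal/mol in the median, a reaction energy on its own shifts by 16.2 kcal/mol: at least twice as much; the counts compare one setting with the other and give no verdict on the harmonic treatment. This pair: a change of 0.5 kcal/mol in the difference, within the 0.7 kcal/mol that covers eight pairs in ten; and the oxazol-2-yl member keeps the lower reaction energy from electronic energy to free energy.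

How often such an estimate holds was counted on some computed cases of the class; for further cases it may hold less often.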